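Which bonds have to be made and broken in `CC(=O)[CH2:7]/[CH:2]=[CH:6]\[CH:1]=[CH2:9]>>CC(=O)/[CH:7]=[CH:2]/[CH:6]=[CH:1]\[CH3:9]`, and how high is the barrier of that step?

The bond H7-C9 has to be made and the bond H7-C7 has to be broken. As drawn, from left to right, this step is a [1,5]-sigmatropic hydrogen shift.

Let us read the reactant along its chain. It is an open-chain ketone with seven carbon atoms and two carbon-carbon double bonds. An acetyl group stands on C7, a methylene carbon that carries H7 and a second hydrogen and is bonded to C2. C2 and C6 each bear one hydrogen and share a double bond, drawn cis: C7 and C1 stand on the same side of it. C1 bears one hydrogen and shares the second double bond with C9, the terminal methylene carbon of the chain, which has two hydrogens. Nothing else on the chain carries a substituent. So the reacting atoms form a chain of five carbons, C7, C2, C6, C1 and C9, with H7 on C7 at one end and C9 at the other end as the atom that receives it.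

Four further bonds change their order in the same step. C7-C2 rises to a double bond, and C6-C1 rises to a double bond. C2-C6 drops to a single bond, and C1-C9 drops to a single bond. None of the bonds of the acetyl group changes.

The product `[CH3:9]/[CH:1]=[CH:6]\[CH:2]=[CH:7]\C(C)=O` is a ketone in which C9 is a methyl carbon bearing the former H7, C7 has the acetyl group and one hydrogen, the new C7-C2 double bond is drawn trans and the new C6-C1 double bond is drawn cis.

Both barriers count from the reactant at its lowest located minimum, at B3LYP-D3(BJ)/def2-SVP in the gas phase, with geometries and harmonic frequencies of that level; in this class one molecule passes through the saddle point. Vibrations keep half a quantum each even at absolute zero: the zero-point energy; its change on the way to the saddle point goes into the barrier. In electronic energy 32.5 kcal/mol, with zero-point energy 29.7 kcal/mol: this reaction's correction comes to -2.8 kcal/mol. 610 reactions of the class are counted: their median correction is -3.0 kcal/mol, and four of five run from -3.5 kcal/mol to -2.4 kcal/mol. Taking 3.0 kcal/mol off the electronic barrier of each of these reactions gave the one with zero-point energy to within 0.6 kcal/mol in at least four cases in five: the margin to keep. What the median correction gives here, 29.5 kcal/mol, misses the computed 29.7 kcal/mol by 0.2 kcal/mol: inside the margin.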